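Let us put on the board what the forecaster could see. It had the two drawn structures, the list of bonds that change, the method and the medium. It had no number from any calculation.

The reactant is `[H]/[N:4]=[C:7](/C)[C:1](C)=[C:6](N)N`. C6 carries two amino groups and is drawn with a double bond to C1, which bears a methyl group. C1 is bonded to C7, which bears the other methyl group and is drawn with a double bond to N4, a nitrogen with one hydrogen. The product is `C[C:1]12[NH:4][C:7]1(C)[C:6]2(N)N`. Between the two pictures, C6-C7 forms and C1-N4 forms. C6-C1 drops to a single bond, and C7-N4 drops to a single bond. The four reacting atoms make a ring of four at the transition state.

Now the forecast. The forecaster reasoned that two pi bonds are traded for two bonds in small rings, so the product should lie high above the reactant. It expected the transition state to cost more again on top of that. The forecaster argued that each new bond joins atoms that share a neighbour, so the angles at C1 and C7 would have to bend hard before any overlap could build. From this the forecaster concluded that the transition state would be late, with both new bonds short. The forecaster thought that the amino groups on C6 would make that carbon a softer terminus. It thought that the imine nitrogen would close the more willingly, so the carbon-nitrogen distance should be the shorter of the two at the transition state.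

We turn to the geometry. The saddle point shows C6-C7 at 1.77 Å and C1-N4 at 2.09 Å at the transition state. The forecast that the carbon-nitrogen distance would be the shorter of the two does not hold. For what follows on bonding, the charges are IAO charges and the bond orders are of Wiberg's kind, in the IAO basis, at B3LYP-D3(BJ)/def2-SVP on the data set's geometries. On the two forming bonds we find that the bond order of C6-C7 at the transition state, 0.59, and that of C1-N4, 0.57, are about the same. On how far each has changed: C6-C7 has made 66% of its change in bond order at the transition state, and C1-N4 has made 58% of its change in bond order. For the other two changing bonds the calculation gives a C6-C1 bond order of 1.07 and a C7-N4 bond order of 1.16. The calculation also gives a synchronicity of 0.93 at the transition state.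

Next we need energies, and a convention for them: barriers are counted from the reactant as the data set optimised it on its own; unless something else is named they are given in electronic energy, in the gas phase, at B3LYP-D3/TZVP. The RGD1 data set reports no path followed from this saddle point at a DFT level; it assigned the saddle point to this reaction with a trained classifier; the energies, at B3LYP-D3/TZVP, are the set's own, and the bond orders and charges are ours, at B3LYP-D3(BJ)/def2-SVP on the set's geometries. The calculation gives a barrier of 92.0 kcal/mol in electronic energy at B3LYP-D3/TZVP in the gas phase (above the reactant as the data set optimised it on its own). Between the two sides it gives a reaction energy of 48.1 kcal/mol in electronic energy at B3LYP-D3/TZVP in the gas phase (between the molecules of the two sides, each as the data set optimised it on its own). For the way back it gives a 43.9 kcal/mol reverse barrier in electronic energy at B3LYP-D3/TZVP in the gas phase (above the product as the data set optimised it on its own).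

Now we go through the items one at a time. On the position of the transition state: the blind forecast that the transition state would be late holds: this is a late transition state. On the carbon-carbon distance: the blind forecast of 2.20 Å for C6-C7 at the transition state came out 0.43 Å too long. On the carbon-nitrogen distance: the forecast of 2.00 Å for C1-N4 came out 0.09 Å too short, which counts as a hit. On the height of the barrier: the blind forecast of 60.0 kcal/mol for the barrier in electronic energy at B3LYP-D3/TZVP in the gas phase (above the reactant as the data set optimised it on its own) came out 32.0 kcal/mol too low.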